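A: Take the two reactants as drawn, `[H]/N=[CH:4]\[O:6][CH3:8]` and `[H]/N=[CH:4]\[O:6][CH2:8]N=C`. In each, an oxygen O6 joins the imine carbon C4 to the carbon C8, and C8 carries H8. The whole step for the hydrogen member is `[H]/N=[CH:4]\[O:6][CH3:8]>>[O:6]=[CH2:8].N=[CH2:4]`.

B: Which bonds change?

A: C4-H8 forms, C8-H8 breaks and C4-O6 breaks, while C8-O6 rises to a double bond. The reacting atoms make a ring of four atoms at the saddle point.

B: And the one change?

A: It sits on C8 itself, an atom that gives up H8. One member has a plain hydrogen there, the other a methylideneamino group, bound to C8 through its nitrogen. The products are `C=O` or `C=NC=O`, each beside `C=N`.

B: What would one expect from the structures alone?

A: The forecaster reasoned that H8 would go over to C4 with hydride-like character. It reasoned that C8 would then turn electron-poor and carbonyl-like. The nitrogen lone pair next to C8 was expected to weaken the bond to H8 and to steady that centre. The forecaster thought the conjugated product would be stabilised as well, and that part of this would be felt at the transition state. It also reasoned that the imine part of the group would blunt the donation. The forecaster expected the methylideneamino member to have the lower barrier, by a clear but not enormous gap.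

B: The conventions, please.

A: One note on the energies: what follows is electronic energy at B3LYP-D3/TZVP in the gas phase wherever nothing else is named, with each barrier counted from the reactant as the data set optimised it on its own. The energies are the RGD1 data set's own, at B3LYP-D3/TZVP; the set assigned each saddle point to its reaction with a trained classifier and reports no path followed from any of them at a DFT level; bond orders and charges are ours, at B3LYP-D3(BJ)/def2-SVP on the data set's geometries. As to which member: the blind forecast that the methylideneamino member would have the lower barrier holds: the barrier in electronic energy at B3LYP-D3/TZVP in the gas phase (above the reactant as the data set optimised it on its own) for the hydrogen member, 84.4 kcal/mol, is higher than that for the methylideneamino member, 76.9 kcal/mol.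

B: The size of the difference?

A: The blind forecast of 5.0 kcal/mol for the gap by which the methylideneamino member would lie below the other, both barriers taken in electronic energy at B3LYP-D3/TZVP in the gas phase (above the reactant as the data set optimised it on its own), came out 2.5 kcal/mol too small. Between the two members, the barrier in electronic energy at B3LYP-D3/TZVP in the gas phase (above the reactant as the data set optimised it on its own) of the methylideneamino member lies 7.5 kcal/mol below that of the hydrogen member.

B: Now the two saddle points. The group stands on C8. I would ask about C8-H8.

A: In the optimised structures C8-H8 at the transition state of the methylideneamino member, 1.39 Å, is longer than that bond at the transition state of the hydrogen member, 1.31 Å.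

B: The other bond to H8?

A: There C4-H8 at the transition state of the methylideneamino member, 1.41 Å, is shorter than that bond at the transition state of the hydrogen member, 1.45 Å. Within the hydrogen member C4-H8 at the transition state of the hydrogen member, 1.45 Å, is longer than C8-H8, 1.31 Å, whereas C4-H8 at the transition state of the methylideneamino member, 1.41 Å, and C8-H8, 1.39 Å, are about the same.

B: And the carbon-oxygen bond that breaks?

A: For C4-O6 the calculation finds that C4-O6 at the transition state of the hydrogen member, 1.96 Å, is longer than that bond at the transition state of the methylideneamino member, 1.87 Å.

B: How far has each bond changed?

A: A definition is needed here: by bond order is meant the Wiberg bond order in the IAO basis, at B3LYP-D3(BJ)/def2-SVP on the data set's geometries. Then at the transition state of the hydrogen member, C4-H8 is less advanced than C4-O6, and at the transition state of the hydrogen member, C8-H8 is less advanced than C4-O6. In the other member at the transition state of the methylideneamino member, C4-O6 is further along than C4-H8.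

B: Averaged over the three?

A: The mean share of their change in bond order that the three forming and breaking bonds have made at the transition state of the hydrogen member, 50%, and that at the transition state of the methylideneamino member, 53%, are about the same, and the transition state is central in both members. On evenness, the synchronicity at the transition state of the methylideneamino member, 0.90, is larger than that at the transition state of the hydrogen member, 0.82.

B: Where do the products lie?

A: The reaction energy in electronic energy at B3LYP-D3/TZVP in the gas phase (between the molecules of the two sides, each as the data set optimised it on its own) for the methylideneamino member, 13.1 kcal/mol, is lower than that for the hydrogen member, 23.7 kcal/mol.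

B: Which distance at the transition state goes with the barrier in this pair?

A: In this pair the lower barrier in electronic energy at B3LYP-D3/TZVP in the gas phase goes with the longer C8-H8 distance at the transition state.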